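`CC[N:5]=[N+:4]=[N-:8].COC(=O)CC[C:1]#[CH:7]>>CC[n:5]1[n:4][n:8][c:1](CCC(=O)OC)[cH:7]1`

`CC[N:5]=[N+:4]=[N-:8].c1coc(C[C:1]#[CH:7])n1>>CC[n:5]1[n:4][n:8][c:1](Cc2ncco2)[cH:7]1`

The two reactions shown share their class: either one, taken from left to right as drawn, is a 1,3-dipolar cycloaddition of an azide to an alkyne.

Note to self: the azide is identical in the (methoxycarbonyl)methyl member and the oxazol-2-yl member, with the ethyl on N5, N4 in the middle of the azide chain and N8 at its end. Both alkynes also share their reacting end: C7 is the terminal carbon with its hydrogen, C1 is the internal carbon, and C1 carries a methylene. The left-hand side of each reaction is these two separate molecules, azide and alkyne. The right-hand side is one molecule, a triazole ring of five atoms: N5, N4, N8, C1 and C7. New on the right in both: N5-C7 and N8-C1. No bond between labelled atoms is gone; C7-C1 is drawn triple on the left and is a ring bond on the right. The changed group hangs on the methylene at C1. In the (methoxycarbonyl)methyl member it is a second methylene bearing the methyl ester; in the oxazol-2-yl member it is an oxazole ring, joined through the carbon between its oxygen and nitrogen. On both sides of both reactions, that one methylene separates the group from C1, and on the right the group stands outside the triazole ring.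

Only the kind of energy changes; level and medium stay B3LYP-D3(BJ)/def2-SVP and the gas phase; neither kind of energy has structures of its own: structures and harmonic frequencies are those of B3LYP-D3(BJ)/def2-SVP; for both members the reaction energy is taken between the separate, relaxed molecules of the two sides, right-hand side less left-hand side; which member has the lower, that is the more negative, reaction energy is said only for differences above 1.0 kcal/mol; zero-point correction means adding, for each molecule, the energy that its harmonic vibrations keep at absolute zero.

For the reaction energy in electronic energy the calculation returns -77.2 kcal/mol for the (methoxycarbonyl)methyl member and -78.5 kcal/mol for the oxazol-2-yl member, so that the oxazol-2-yl member lies 1.3 kcal/mol lower.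

In the zero-point-corrected energy, -72.0 kcal/mol is computed as the reaction energy of the (methoxycarbonyl)methyl member, -73.6 kcal/mol as that of the oxazol-2-yl member; the two differ by 1.6 kcal/mol, with the oxazol-2-yl member the lower.

The difference, the oxazol-2-yl member's reaction energy less the (methoxycarbonyl)methyl member's, is itself a reaction energy: that of a formal exchange, the oxazol-2-yl member's reaction run forwards and the (methoxycarbonyl)methyl member's run backwards.

From electronic energy to the zero-point-corrected energy, +5.2 kcal/mol is the shift of the (methoxycarbonyl)methyl member's reaction energy and +4.9 kcal/mol that of the oxazol-2-yl member's; the difference between the two changes by 0.3 kcal/mol, from -1.3 kcal/mol to -1.6 kcal/mol.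

From 504 reactions of this class 697 pairs were formed and counted: by size, reaction energies shift by 5.0 kcal/mol in the median and differences change by 0.1 kcal/mol; eight in ten differences change by no more than 0.3 kcal/mol; of 438 pairs with a lower member in electronic energy, that member is still the lower in the zero-point-corrected energy in 424, the other one in none, and the call is too close in 14; the pairs counted for the class include this pair.

If a further pair from the class is to be judged, no correction is applied: the difference in electronic energy is taken over in the zero-point-corrected energy, and eight times out of ten that misses by 0.3 kcal/mol or less; of the 438 ranked pairs the ranking survives in 424; one reaction energy alone shifts by 5.0 kcal/mol in the median, at least double the 0.1 kcal/mol of a difference; whether the harmonic treatment is right in itself, these counts do not say.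

This pair's own difference changes by 0.3 kcal/mol between the two settings, within the rule's 0.3 kcal/mol; the ranking is the same both times: the oxazol-2-yl member lies lower in electronic energy and in the zero-point-corrected energy.

How often such an estimate holds was counted on some computed cases of the class; for further cases it may hold less often.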